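What exactly sits on the reacting atoms? The drawing answers that: `Cl[C:9]#[N+:8][N-:3]c1ccccc1.C1COC([C:7]#[CH:2])O1>>Cl[c:9]1[n:8][n:3](-c2ccccc2)[c:7](C2OCCO2)[cH:2]1`. In one partner, C9 carries the chlorine and is joined to N8, which bears the formal positive charge. N8 is joined to N3, which bears the formal negative charge and carries the phenyl ring. In the other partner, C7 and C2 are the two ends of the triple bond: C7 carries a five-membered ring with two oxygen atoms, and C2 carries a hydrogen. Two bonds form, C9-C2 and N3-C7, so a ring closes through C9, N8, N3, C7 and C2. The chlorine stays on C9, the phenyl ring stays on N3, and the oxygen-bearing ring stays on C7.

The step drawn here, read from left to right, is a 1,3-dipolar cycloaddition of a nitrile imine to an alkyne.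

At the saddle point the reacting atoms form a ring of five atoms. What has to be known next? How high does that saddle point lie, how much energy separates the two ends of the path, and how far do these numbers depend on the level of theory?

For the energies, the level here is B3LYP-D3(BJ)/def2-SVP in the gas phase and the kind of energy electronic energy, save where another is named; a barrier is measured from the complex of the two partners. The saddle point and the minima on both sides were optimised at B3LYP-D3(BJ)/def2-SVP, and every other level here is a single point on those geometries.

How high, then, is the saddle point? The calculation has a barrier of 5.5 kcal/mol above the complex of the two partners, in electronic energy at B3LYP-D3(BJ)/def2-SVP in the gas phase. For the whole step it has a reaction energy of -109.9 kcal/mol between the minima at the two ends of the path, in electronic energy at B3LYP-D3(BJ)/def2-SVP in the gas phase.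

Is the dispersion term carrying that barrier? Take it away, which leaves B3LYP/def2-SVP, and ask again. This single point yields a barrier of 5.7 kcal/mol above the complex of the two partners, in electronic energy at B3LYP/def2-SVP//B3LYP-D3(BJ)/def2-SVP in the gas phase. The whole step comes to a reaction energy of -108.7 kcal/mol between the minima at the two ends of the path, in electronic energy at B3LYP/def2-SVP//B3LYP-D3(BJ)/def2-SVP in the gas phase. At B3LYP-D3(BJ)/def2-SVP, in electronic energy, the D3(BJ) dispersion term moves the barrier, counted from the complex of the two partners, by 0.2 kcal/mol, which counts as about the same.

One doubt is left: what does a single point on the same structures give with another functional and another basis set? That single point returns a barrier of 8.7 kcal/mol above the complex of the two partners, in electronic energy at ωB97M-V/def2-TZVP//B3LYP-D3(BJ)/def2-SVP in the gas phase. For the whole step it returns a reaction energy of -113.8 kcal/mol between the minima at the two ends of the path, in electronic energy at ωB97M-V/def2-TZVP//B3LYP-D3(BJ)/def2-SVP in the gas phase. Going from B3LYP-D3(BJ)/def2-SVP to ωB97M-V/def2-TZVP//B3LYP-D3(BJ)/def2-SVP, in electronic energy in the gas phase, raises the barrier, counted from the complex of the two partners, by 3.2 kcal/mol.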